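`COc1ccc([C:4]2=[CH:2][S:9][C@@H:5]2C)cc1>>COc1ccc(/[C:4]([CH:2]=[S:9])=[CH:5]\C)cc1`

`C[C@@H:5]1[S:9][CH:2]=[C:4]1c1ccc([N+](=O)[O-])cc1>>C/[CH:5]=[C:4](\c1ccc([N+](=O)[O-])cc1)[CH:2]=[S:9]`

The pair shown is made of two reactions of a single class: each time, from left to right as drawn, a four-electron ring opening of a 2H-thiete.

In the 4-methoxyphenyl member and the 4-nitrophenyl member alike, the left-hand side is a four-membered ring of three carbon atoms and one sulfur atom, and the right-hand side is an open chain that keeps all of these atoms. On the left, S9 is bonded to C2 and to C5, C5 is bonded to C4, and C4 is joined to C2 by a double bond. C5 also carries a methyl group. On the right, the ring is gone. S9-C5 breaks, and this is the one bond lost; no pair of atoms is newly joined. S9-C2 rises to a double bond, which leaves S9 as the terminal atom of the chain. C4-C5 rises to a double bond as well, and C2-C4 drops to a single bond. The one group changed is the aryl group on C4, which is 4-methoxyphenyl in one member and 4-nitrophenyl in the other. On both sides it stands directly on C4, an atom whose bonds change. Within that aryl group, the methoxy or nitro substituent lies further off, para to the point of attachment.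

Neither the kind of energy nor the medium changes: each number is an electronic reaction energy in the gas phase; reactants and products keep the structures optimised at B3LYP-D3(BJ)/def2-SVP, at whichever level their energy is computed; one definition serves both members: right-hand side less left-hand side, taken between the reactant and the product, each at its lowest located minimum; a difference of 1.0 kcal/mol or less is too close to call; above that, the lower reaction energy is the more negative or less positive one.

At B3LYP-D3(BJ)/def2-SVP, -4.3 kcal/mol is computed as the reaction energy of the 4-methoxyphenyl member, -3.1 kcal/mol as that of the 4-nitrophenyl member: the 4-methoxyphenyl member is lower in reaction energy by 1.2 kcal/mol.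

At B3LYP-D3(BJ)/def2-TZVP the reaction energy of the 4-methoxyphenyl member is -4.3 kcal/mol and that of the 4-nitrophenyl member -3.1 kcal/mol: the 4-methoxyphenyl member is lower in reaction energy by 1.2 kcal/mol.

The difference, the 4-nitrophenyl member's reaction energy less the 4-methoxyphenyl member's, is what a formal exchange would cost or give: the 4-nitrophenyl member's reaction forwards together with the 4-methoxyphenyl member's backwards.

The shifts from B3LYP-D3(BJ)/def2-SVP to B3LYP-D3(BJ)/def2-TZVP are 0.0 kcal/mol (the 4-methoxyphenyl member) and 0.0 kcal/mol (the 4-nitrophenyl member): the difference stays at +1.2 kcal/mol, the same to the tenth.

The count for this class covers 120 pairs built from 97 reactions: the median sizes are 0.3 kcal/mol for the shift of a reaction energy and 0.5 kcal/mol for the change of a difference; in eight pairs out of ten the change stays at 1.0 kcal/mol or less; for the 87 pairs that can be ranked at B3LYP-D3(BJ)/def2-SVP, the ranking at B3LYP-D3(BJ)/def2-TZVP is the same in 84, reversed in none and too close to call in 3; the pairs counted for the class include this pair.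

For one more pair from the class, take the difference at B3LYP-D3(BJ)/def2-TZVP to be its value at B3LYP-D3(BJ)/def2-SVP: within 1.0 kcal/mol of that value eight times out of ten; in 84 of the 87 ranked pairs the lower member stays the same; for a single reaction energy the median shift, 0.3 kcal/mol, is not above the 0.5 kcal/mol by which a difference changes; what is measured is the change of level, not the error of either level.

In this pair the difference is the same to the tenth at both settings, within the rule's 1.0 kcal/mol; and the 4-methoxyphenyl member keeps the lower reaction energy from B3LYP-D3(BJ)/def2-SVP to B3LYP-D3(BJ)/def2-TZVP.

How often such an estimate holds was counted on some computed cases of the class; for further cases it may hold less often.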